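Take the step as drawn, `C[Si](C)(C)Cc1cc[c:1]([N+:5]#[C-:2])cc1>>C[Si](C)(C)Cc1cc[c:1]([C:2]#[N:5])cc1`, and read off what sits at the reacting atoms. As drawn, from left to right, this step is a rearrangement of an isocyanide to a nitrile. What is the reactant? You have a benzene ring with two substituents para to each other. Ring carbon C1 carries the isocyano group, and each of its two ring neighbours bears one hydrogen. The ring carbon opposite C1 carries a methylene group, and that methylene carbon is bonded to a silicon atom with three methyl groups. Which atom of the isocyano group touches the ring? It is nitrogen N5, with a formal positive charge. N5 is triply bonded to the terminal carbon C2, which has a formal negative charge and no other partner. What is the product? It is a nitrile: you now find the cyano group on C1, attached through C2, and N5 is the terminal atom, triply bonded to C2. You will find no formal charges on this side. Which bonds change? C1-C2 forms, a new bond between the ring carbon and the carbon that was terminal in the reactant. C1-N5 breaks.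

The geometries come from B3LYP-D3(BJ)/def2-SVP and stay the same at both levels; the energies are electronic, in the gas phase; a reaction energy is the difference between the reactant and the product, each at its lowest located minimum. For this step the calculation gives a reaction energy of -19.7 kcal/mol at B3LYP-D3(BJ)/def2-SVP and of -21.4 kcal/mol at B3LYP-D3(BJ)/def2-TZVP: the reaction energy shifts by -1.7 kcal/mol. In this class, with 192 steps counted, the same change of level shifts the reaction energy by -1.6 kcal/mol in the median, by -1.7 kcal/mol to -1.3 kcal/mol in eight of ten; this step is among those counted and lies at the lower end of that span. With a further step of this class in hand, the reaction energy at B3LYP-D3(BJ)/def2-TZVP is estimated as the one at B3LYP-D3(BJ)/def2-SVP less 1.6 kcal/mol, usually to within 0.3 kcal/mol, that span's farthest reach from its median; the margin is on the shift between the two levels alone, not on how accurate either level is. Applied to this step, the rule turns -19.7 kcal/mol into -21.3 kcal/mol (less 1.6 kcal/mol), where B3LYP-D3(BJ)/def2-TZVP gives -21.4 kcal/mol; the difference, 0.1 kcal/mol, is inside the margin.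

How often such an estimate holds was counted on some computed cases of the class; for further cases it may hold less often.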